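The forecaster thought at once that one of the three reactants should be a very strong acylating agent.

The reaction as drawn is `C1=C/C(=C/C#N)[C@H](O[C@@H]2O[C@@H]([C@H]([C@H](O)[C@H]2O)O)CO)[C@@H]([OH:9])[C@@H]1O.c1c[n+:2](cn1C)[C:3](=O)C.CC([O-:4])=O>>O[C@@H]1C=C/C([C@@H]([C@H]1[O:9][C:3](C)=O)O[C@H]1[C@@H]([C@@H](O)[C@H](O)[C@H](O1)CO)O)=C/C#N.[OH:4]C(C)=O.c1cn(c[n:2]1)C`. The drawing shows an acyl transfer from an acyl imidazolium ion to an alcohol, with a carboxylate taking the proton.

What do the structures show? The substrate has a six-membered carbon ring with two hydroxyl groups and an exocyclic double bond that ends in the cyano group. A second six-membered ring is joined to it through an oxygen. One of the two ring hydroxyl groups is O9-H9. The acetyl methylimidazolium bears its formal positive charge on N2, and its acetyl carbon C3 is bonded to N2. The acetate bears its negative charge on O4. O9-C3 forms and H9-O4 forms, while C3-N2 breaks and O9-H9 breaks. In the products, O9 belongs to an ester group, the former H9 is bonded to O4, and N2 belongs to a neutral ring.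

How high should the barrier be? The forecaster judged the carbonyl of the acetyl methylimidazolium to be strongly electrophilic. It expected a neutral leaving group and a weak C3-N2 bond, since the nitrogen lone pair should be tied up in the ring. The forecaster pictured the reactants in the gas phase as a tightly bound ion pair. It reasoned that keeping the charges organised should cost something, while the loss of charge should be strongly favourable. It expected the step to be clearly exothermic. From these opposing terms the forecaster inferred one value for the barrier.

What shape should the transition state have? The forecaster reasoned that a neutral alcohol should be a poor nucleophile. It expected O9 to need alkoxide character before bonding firmly to C3. The forecaster concluded that proton transfer to the acetate should be well advanced at the saddle point. It expected H9-O4 to be only slightly stretched beyond a normal hydroxyl bond. The forecaster argued that an exothermic step should keep the heavy atoms short of their final positions. It expected O9-C3 to stay clearly stretched beyond a finished ester single bond.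

What do the energies come to? A neural network potential named OrbMol v2 supplied the energies and geometries. The potential stands in for ωB97M-V/def2-TZVPD. A small network taught on like steps at the potential's target DFT level adjusted the electronic energies and left the geometries unchanged. The zero is the starting minimum, with gas-phase electronic energy; at the reactant end the molecules lie together as a single complex. The calculated step has a -13.3 kcal/mol reaction energy, between the path's two minima, where the products lie together as one complex. The computed saddle point carries a barrier that comes to 8.9 kcal/mol. The blind guess of 12.0 kcal/mol for the barrier turned out 3.1 kcal/mol too high. The start is one located arrangement of the partners, in one conformer, which need not be the lowest.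

How far have the changing bonds come at the saddle point? Wiberg bond orders are those of GFN2-xTB. The bonds that break are the natural place to begin. In the reactant the computation gives a C3-N2 separation of 1.46 Å in the path's first minimum and an O9-H9 distance of 1.00 Å at the reactant end. The transition state shows C3-N2 at 1.51 Å in the transition state and an O9-H9 distance of 1.31 Å at the saddle point. Beside these lengths stand a C3-N2 bond order of 0.84 and an O9-H9 bond order of 0.27.

What of the new bond at the carbonyl carbon? The computed saddle point has O9-C3 at 2.01 Å. The forecast of 1.80 Å for O9-C3 came out 0.21 Å too short. That same geometry carries an O9-C3 bond order of 0.30. The ester in the product has O9-C3 at 1.36 Å at the path's end.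

What of the new bond to the hydrogen? The product has an H9-O4 distance of 0.98 Å at the product end of the path. The saddle point has an H9-O4 bond order of 0.55 at the transition state and an H9-O4 distance of 1.12 Å in the transition structure. The guess of 1.12 Å for H9-O4 came out right to the printed digit. Zero-point energy is not part of the electronic energies, and a hydrogen moves in this step. The drawing leaves out a hydrogen bond from a hydroxyl hydrogen that stays on its atom to an oxygen (two bonds from O4), present at all three points. At the end of this path the imidazole has left the carbon; a shallow tetrahedral adduct on the way is not ruled out at the reference level.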